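`c1ccc(cc1)[C@@H](n1c(=O)[nH]c2c1nc(OC)c[n:2]2)C.C[CH2:9][Br:4]`

The bonds at stake are N2-C9 and C9-Br4, in this reaction: `c1ccc(cc1)[C@@H](n1c(=O)[nH]c2c1nc(OC)c[n:2]2)C.C[CH2:9][Br:4]>>O(C)c1nc2c([n+:2](c1)[CH2:9]C)[nH]c(n2[C@H](c1ccccc1)C)=O.[Br-:4]`. N2-C9 forms, and C9-Br4 breaks. The substrate holds a six-membered ring fused to a five-membered ring. The ring that carries the methoxy group holds N2. The bromoethane supplies C9, its methylene carbon, and Br4. In the product N2 bears a formal positive charge, and Br4 stands alone as bromide. The drawing shows a substitution of halide by the ring nitrogen of a pyridine-type ring.

What has to be known before anyone quotes "the barrier" of this step? Which kind of energy is meant? From where is it counted? One convention comes ahead of any number: the measure is gas-phase electronic energy, from the separate molecules, except where stated. OrbMol v2 (a neural network potential) produced both geometries and energies.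

With that settled, how high is the saddle point? This step has a barrier of 34.1 kcal/mol above the separate molecules, in electronic energy. The path was traced from a single starting conformer.

Is bare electronic energy the kind that the question needs? The next kind to examine is free energy, with the low modes treated after Grimme. That treatment places each vibration between a spring-like oscillator and a free rotor, and the softer the vibration, the closer to the rotor. Free energy (298 K, 1 atm, Grimme's treatment of low modes) instead of electronic energy lifts the barrier measured from the separated molecules by 13.0 kcal/mol. The saddle point stands at a barrier of 47.1 kcal/mol above the isolated molecules, in free energy.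

A sceptic asks next about the count itself. What changes when the two partners are taken as one unit? The step then has a barrier of 36.5 kcal/mol above the two partners' complex, in electronic energy. How far apart do the two zeros lie? The electronic barrier is 2.4 kcal/mol higher from the complex of both partners than from the separated molecules. And in free energy, for that same unit, the step has a barrier of 38.3 kcal/mol above the complex of the two partners, in free energy. The potential approximates ωB97M-V in def2-TZVPD.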